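Which bonds have to be made and which have to be broken in this step? Read them off the labels: `CC(=O)[N-:5][N+:9](C)=[CH2:2].N#C[CH:3]=[CH2:7]>>CC(=O)[N:5]1[N:9](C)[CH2:2][CH2:7][C@H:3]1C#N`. As drawn, from left to right, this step is a 1,3-dipolar cycloaddition of an azomethine imine to an alkene.

Start on the left. What is the dipole? It is `[CH2:2]=[N+:9](C)[N-:5]C(C)=O`, an open chain of three atoms, C2, N9 and N5. C2 is a methylene end, double-bonded to N9. N9 is the middle atom; it carries the formal positive charge and a methyl group. N5, bonded to N9, carries the formal negative charge and an acetyl group. And the alkene? It is `[CH2:7]=[CH:3]C#N`, acrylonitrile. C7 is its methylene end, and C3, the other end of the double bond, bears the cyano group and one hydrogen.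

On the right stands one neutral molecule, `CC(=O)[N:5]1[C@H:3](C#N)[CH2:7][CH2:2][N:9]1C`, with no formal charges. What is new in it? C2-C7 forms, joining the two methylene carbons. N5-C3 forms, joining the nitrogen that bears the acetyl group to the carbon that bears the cyano group. What is lost? C2-N9 drops to a single bond, and C7-C3 drops to a single bond. The ring has five atoms: N5, N9, C2, C7 and C3. C3 is drawn with a defined configuration.

A reaction energy is the difference between the separate, relaxed molecules of the two sides; one set of geometries, optimised at B3LYP-D3(BJ)/def2-SVP, serves both levels; electronic energies in the gas phase are used throughout. This step's reaction energy reads -42.1 kcal/mol at B3LYP-D3(BJ)/def2-SVP and -45.0 kcal/mol at ωB97M-V/def2-TZVP; the shift is -2.9 kcal/mol. Over 238 counted steps of this class, the median shift is -1.9 kcal/mol, with eight of ten between -2.9 kcal/mol and -0.7 kcal/mol; this step, one of those counted, lies at the lower end of that span. With a further step of this class in hand, take 1.9 kcal/mol off its reaction energy at B3LYP-D3(BJ)/def2-SVP to estimate the one at ωB97M-V/def2-TZVP; the margin is 1.2 kcal/mol (how far the span above reaches from its median); what the margin covers is the shift's spread among the counted steps, not the error of either level. This step by the rule: -42.1 kcal/mol less 1.9 kcal/mol comes to -44.0 kcal/mol; the value computed at ωB97M-V/def2-TZVP is -45.0 kcal/mol; 1.0 kcal/mol apart, inside the margin.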